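Which bonds have to be made and broken between the named atoms of `C[Se@:6](=[O:1])[CH2:5][CH2:3]C(=O)C(F)(F)F>>C[Se:6][OH:1].O=C(C(F)(F)F)[CH:3]=[CH2:5]`? As drawn, from left to right, this step is a selenoxide syn elimination. Read the left side with me. You start from one molecule, `C[Se@:6](=[O:1])[CH2:5][CH2:3]C(=O)C(F)(F)F`. The selenium atom Se6 carries a methyl group, the oxygen O1 through a double bond, and the carbon C5, and it is drawn as a stereocentre. C5 is a methylene carbon, and it is joined to C3, a second methylene carbon. C3 bears a ketone, and the carbonyl carbon of that ketone carries a trifluoromethyl group. One of the two hydrogens on C3 will be called H3. What happens to that hydrogen? H3-C3 breaks and H3-O1 forms, and H3 ends up on the oxygen. What happens at selenium? C5-Se6 breaks, and Se6-O1 drops to a single bond. And the two carbons of the chain? C3-C5 rises to a double bond. Where are the reacting atoms at the saddle point? There they form a ring of five atoms, namely Se6, O1, H3, C3 and C5, and in the transition state the ketone's carbonyl group is s-trans to the forming C3-C5 double bond. Notice what the change leaves alone: the methyl group on Se6, the ketone and the trifluoromethyl group all come through as they were drawn. What do you have at the end? Two molecules. One is `C[Se:6][OH:1]`, in which O1 now bears the former H3. The other is `[CH2:5]=[CH:3]C(=O)C(F)(F)F`, in which the new double bond joins C3, still bearing the ketone, to C5, now a methylene end. On geometries from B3LYP-D3(BJ)/def2-SVP throughout: electronic energies in the gas phase, with barriers from the reactant at its lowest located minimum. From M06-2X/def2-TZVP to ωB97M-V/def2-TZVP this step's barrier goes from 17.9 kcal/mol to 19.2 kcal/mol: by +1.3 kcal/mol. The class's own record, 57 steps computed alike: a median move of +0.8 kcal/mol, eight of ten from +0.4 kcal/mol to +1.1 kcal/mol: this step lies over the upper end of that span. For a next step of this class computed alike: add the class's median to the barrier at M06-2X/def2-TZVP and allow for 0.4 kcal/mol: in eight of ten or more of these steps the sum lay that near the barrier at ωB97M-V/def2-TZVP. For this step the sum is 18.7 kcal/mol and the barrier at ωB97M-V/def2-TZVP 19.2 kcal/mol: 0.5 kcal/mol apart, outside the allowance; without the median added the miss is 1.3 kcal/mol; this step is one of the 57 steps counted.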